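Let us begin with what the forecaster could see, and what not. It had the two drawn molecules, the product, the list of bonds that change, and the question. It had no energy, no length and no bond order from any calculation. On the board, partner A is `[O-:4][N+:7]#[C:5]C(F)(F)F`, which bears O4, C5 and N7, and partner B is `O=C1C=CC(=O)[C:2](Cl)=[CH:8]1`, which bears C2 and C8. Partner A is a linear chain of three atoms, O4, N7 and C5, with a trifluoromethyl group on C5. Partner B is a six-membered ring with two carbonyl groups; C2 carries the chlorine and C8 carries a hydrogen. C5-C8 forms and O4-C2 forms, so a new five-membered ring is fused onto the six-membered one. C8-C2 drops to a single bond, and C5-N7 drops to a double bond.

Now the reasoning from the structures alone. The forecaster thought of the double bond of partner B as electron-poor, flanked by two carbonyl groups and bearing chlorine. It reasoned that the filled frontier orbital of partner A would therefore interact with the empty one of partner B. The forecaster judged that the trifluoromethyl group would weaken that interaction slightly. It reasoned that the pair would remain reactive all the same. For the two new bonds, the forecaster expected the carbon-carbon contact to be the shorter one at the saddle point. It argued, mistakenly, that the carbon end of partner A should be the more nucleophilic terminus toward such an alkene; in a nitrile oxide like this one, the more nucleophilic end is the oxygen. The oxygen contact was expected to be the longer one, because the oxygen would have to attack a carbon that bears chlorine and is about to become quaternary. On the position of the saddle point, the forecaster guessed central, and it reasoned from the moderate difference between the two contacts and from the conjugation that partner B would give up. For the barrier, the forecaster assumed that part of the entropy would already be paid in the complex. It concluded that the free energy of activation should come out moderate with so activated an alkene.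

We turn to the optimised saddle point, where the reacting atoms form a ring of five atoms. We look at the carbon-carbon contact and find C5-C8 measuring 2.11 Å at the transition state. On that distance, the forecast of 2.15 Å for C5-C8 is 0.04 Å longer than the calculated value and counts as a hit. Across the ring, the structure has O4-C2 measuring 2.48 Å. The forecast of 2.45 Å for O4-C2 is 0.03 Å shorter than the calculated value and counts as a hit.

How far have these two bonds come? A word on the measure we use: by bond order is meant the Wiberg bond order in the IAO basis, at B3LYP-D3(BJ)/def2-SVP. For the carbon end, C5-C8 has covered 34% of the way to its product bond order at the transition state. For the oxygen end, O4-C2 has covered 17% of the way to its product bond order. Over the pair, the two forming bonds have made 26% of their change in bond order on average. As to where the saddle point lies along the path, the blind forecast that the transition state would be central does not hold: the saddle point is early.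

What does it cost each partner to get there, and what do they get back? Before any energy goes on the board we fix the convention: barriers are counted from the complex of the two partners; unless something else is named they are given in free energy (low modes after Grimme, 1 atm), in the gas phase, at ωB97M-V/def2-TZVP//B3LYP-D3(BJ)/def2-SVP. Bending the three-atom chain takes 17.4 kcal/mol of electronic energy to distort partner A into its transition-state shape at B3LYP-D3(BJ)/def2-SVP in the gas phase. The ring needs 4.9 kcal/mol of electronic energy to distort partner B into its transition-state shape at B3LYP-D3(BJ)/def2-SVP in the gas phase. Against these stands an electronic interaction energy of -16.6 kcal/mol between the two distorted partners at the transition state at B3LYP-D3(BJ)/def2-SVP in the gas phase. Beyond the saddle point the ring closure ends with a reaction energy of -36.5 kcal/mol in free energy (low modes after Grimme, 1 atm) between the minima at the two ends of the path at ωB97M-V/def2-TZVP//B3LYP-D3(BJ)/def2-SVP in the gas phase.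

That leaves the height of the climb itself. The calculation gives a barrier of 17.2 kcal/mol in free energy (low modes after Grimme, 1 atm) above the complex of the two partners at ωB97M-V/def2-TZVP//B3LYP-D3(BJ)/def2-SVP in the gas phase. For this last item, the blind forecast of 17.0 kcal/mol for the barrier in free energy (low modes after Grimme, 1 atm) above the complex of the two partners at ωB97M-V/def2-TZVP//B3LYP-D3(BJ)/def2-SVP in the gas phase lies 0.2 kcal/mol under the calculated value and counts as a hit.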